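Trust only what is drawn, and start there. The first partner, `C=C/[CH:4]=[N+:8](/C)[O-:1]`, has a vinyl group on C4, and C4 is joined by a double bond to N8. N8 bears a methyl group and O1; the formal positive charge stands on N8 and the formal negative charge on O1. The second partner, `C[C:2](C)=[CH:5]C(F)(F)F`, has two methyl groups on C2, while C5 bears a trifluoromethyl group and a hydrogen. A double bond joins C2 and C5. The whole change as drawn is `C=C/[CH:4]=[N+:8](/C)[O-:1].C[C:2](C)=[CH:5]C(F)(F)F>>C=C[C@@H:4]1[N:8](C)[O:1][C@H:5](C(F)(F)F)[C:2]1(C)C`.

As drawn, from left to right, this step is a 1,3-dipolar cycloaddition of a nitrone to an alkene.

Now compare the two sides atom by atom. C4-C2 forms and O1-C5 forms, so two new bonds join the partners. C4-N8 drops to a single bond, and C2-C5 drops to a single bond. The labels give the pairing: C4, with its vinyl group, meets C2, the carbon with the two methyl groups, and O1 meets C5, the carbon with the trifluoromethyl group. The drawn ring has five atoms: C4, C2, C5, O1 and N8. With the trifluoromethyl group as reference, the transition state in the calculation is exo.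

Two conventions are needed for what comes next. Unless something else is named, barriers are counted from the complex of the two partners and given in electronic energy, in the gas phase, at B3LYP-D3(BJ)/def2-SVP. As for the bonds, the bond orders are of Wiberg's kind, in the IAO basis.

What do C4-C2 and O1-C5 look like at the midpoint of the stretch? 50% of the way along the stretch of the path in which the bonds change, the electronic energy at B3LYP-D3(BJ)/def2-SVP in the gas phase lies 21.8 kcal/mol above the complex of the two partners; C4-C2 measures 2.23 Å (bond order 0.34), O1-C5 measures 2.05 Å (0.35).

Is that midpoint the top of the climb, or does the transition state lie elsewhere? The transition state lies at 56% of the stretch of the path in which the bonds change.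

And how high is it? The saddle point carries a barrier of 22.4 kcal/mol in electronic energy above the complex of the two partners at B3LYP-D3(BJ)/def2-SVP in the gas phase. On the same geometry, the calculation gives a barrier of 25.0 kcal/mol in electronic energy above the complex of the two partners at ωB97M-V/def2-TZVP//B3LYP-D3(BJ)/def2-SVP in the gas phase.

How much of their change have the forming bonds actually made by then? The two forming bonds have made 45% of their change in bond order at the transition state, on average: by that measure (under 40% early, over 60% late) it is central; where it lies on the way, in per cent of the stretch, is another measure.

A sceptic still asks whether an average hides a gap between the two bonds. Is either C4-C2 or O1-C5 in front at the transition state? C4-C2 and O1-C5 are about equally far along at the transition state.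

And over the whole stretch, do C4-C2 and O1-C5 move in unison, or one after the other? Along the path C4-C2 and O1-C5 change together.

Where exactly does each bond pass its own midpoint? C4-C2 is half changed at 59% of the stretch of the path in which the bonds change, and O1-C5 is half changed at 60% of that stretch.

What is left of the gaps between C4 and C2 and between O1 and C5 on the far side of the barrier? 96% of the way along the stretch of the path in which the bonds change, the electronic energy at B3LYP-D3(BJ)/def2-SVP in the gas phase lies 0.2 kcal/mol above the complex of the two partners; C4-C2 measures 1.69 Å (bond order 0.87), O1-C5 measures 1.57 Å (0.87).

From the point at 96% of that stretch the energy has 8.5 kcal/mol yet to fall to the minimum at the product end of the path. The step as a whole has a reaction energy of -8.3 kcal/mol in electronic energy between the minima at the two ends of the path at B3LYP-D3(BJ)/def2-SVP in the gas phase.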